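`N#CC[N:3]=[N+:8]=[N-:7].COC(=O)C[C:4]#[CH:5]>>COC(=O)C[c:4]1[n:3](CC#N)[n:8][n:7][cH:5]1`

`Cc1ccc([N:3]=[N+:8]=[N-:7])cc1.COC(=O)C[C:4]#[CH:5]>>COC(=O)C[c:4]1[n:3](-c2ccc(C)cc2)[n:8][n:7][cH:5]1`

Read from left to right, both reactions drawn here are of one class: each is a 1,3-dipolar cycloaddition of an azide to an alkyne.

Single change between the two structures: the group on N3. The cyanomethyl member has a cyanomethyl group there, a methylene carbon carrying a cyano group. The 4-methylphenyl member has a 4-methylphenyl group, a benzene ring bonded to N3 through one ring carbon, with a methyl group on the ring carbon opposite. Everything else is shared.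

Each azide is a chain of three nitrogens: N3 carries the group, N8 is the central atom, N7 the terminal one. The partner in both members is a terminal alkyne with a methyl ester: C5 carries the hydrogen, and C4 carries a methylene that leads to the ester group.

Bonds, for both members: N3-C4 forms and N7-C5 forms; no bond breaks as drawn. C4-C5, drawn triple in the alkyne, is a ring bond in the product, and N8-N7 is a ring bond too. Note for later: the changed group sits directly on N3, an atom that gains a new bond.

Each product is a triazole, a five-membered ring of N3, N8, N7, C5 and C4. N3 carries the cyanomethyl or 4-methylphenyl group, C4 next to it carries the methylene and ester chain, and C5 keeps its hydrogen.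

At 1.0 kcal/mol or less a gap counts as too close to call; a barrier means, for both members, the height above the separated molecules; the energies at both levels rest on the geometries optimised at B3LYP-D3(BJ)/def2-SVP; every barrier below is an electronic energy in the gas phase.

The barriers at B3LYP-D3(BJ)/def2-SVP are 8.7 kcal/mol for the cyanomethyl member and 10.2 kcal/mol for the 4-methylphenyl member, a gap of 1.5 kcal/mol with the cyanomethyl member as the lower.

At B3LYP-D3(BJ)/def2-TZVP one finds a barrier of 13.4 kcal/mol for the cyanomethyl member and of 14.5 kcal/mol for the 4-methylphenyl member; the cyanomethyl member's is the lower by 1.1 kcal/mol.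

With the change of level the cyanomethyl member's barrier moves by +4.7 kcal/mol and the 4-methylphenyl member's by +4.3 kcal/mol; taken as the 4-methylphenyl member's barrier less the cyanomethyl member's, the gap is +1.5 kcal/mol at B3LYP-D3(BJ)/def2-SVP and +1.1 kcal/mol at B3LYP-D3(BJ)/def2-TZVP, a move of 0.4 kcal/mol.

With 697 pairs of 504 reactions of this class counted, 3.9 kcal/mol is the median size of a barrier's move and 0.3 kcal/mol that of a gap's; eight of ten gaps move by 0.7 kcal/mol or less; 370 of the pairs have a gap that is called at B3LYP-D3(BJ)/def2-SVP: at B3LYP-D3(BJ)/def2-TZVP the order is kept in 296 of these, turned round in 1 and too close to call in 73; the class's count takes in this pair too.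

If a further pair of this class is in question, what the gap is at B3LYP-D3(BJ)/def2-SVP serves as the estimate at B3LYP-D3(BJ)/def2-TZVP, and eight of ten stay within 0.7 kcal/mol of that; a single barrier is another matter: its median move, 3.9 kcal/mol, is at least twice the gap's, 0.3 kcal/mol; the 0.7 kcal/mol comes from the spread of the gaps' moves and says nothing of the error of either level.

Here the gap moves by 0.4 kcal/mol, which is within the allowance of 0.7 kcal/mol; and the order stands: the lower barrier is the cyanomethyl member's at B3LYP-D3(BJ)/def2-SVP and at B3LYP-D3(BJ)/def2-TZVP.

How often such an estimate holds was counted on some computed cases of the class; for further cases it may hold less often.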